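`CC(C)(C)[C:3](=O)[O:9]/[C:6](C)=[N:1]/C>>CC(C)(C)[C:3](=O)[N:1](C)[C:6](C)=[O:9]`

`COc1ccc([C:3](=O)[O:9]/[C:6](C)=[N:1]/C)cc1>>COc1ccc([C:3](=O)[N:1](C)[C:6](C)=[O:9])cc1`

Read from left to right, both reactions drawn here are of one class: each is a Mumm rearrangement.

The single change between the two structures is the group on C3: a tert-butyl group in the tert-butyl member, a 4-methoxyphenyl group in the 4-methoxyphenyl member. C3 is a reacting atom, the acyl carbon, and the varied group stands directly on it. In the tert-butyl member, a quaternary carbon bearing three methyl groups is joined to C3. In the 4-methoxyphenyl member, a carbon of a six-membered aromatic ring is joined to C3, and the methoxy group occupies the para position of that ring, opposite the point of attachment. The rest of the reactant is the same in both members. Each reactant is an open-chain isoimide: C3 carries a carbonyl oxygen and is bonded through O9 to C6, C6 bears a methyl group and a double bond to N1, and N1 bears a methyl group. The four atoms N1, C6, O9 and C3 form a chain. In both reactions, N1-C3 forms and O9-C3 breaks, and the acyl group passes from O9 to N1. C6-O9 rises to a double bond and C6-N1 drops to a single bond. Each product is an imide with a methyl group and two acyl groups on N1. One of these is the acetyl group containing C6 and O9; the other is the carbonyl group of C3 with its varied group.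

Every barrier below is an electronic energy in the gas phase; no lower barrier is named where the two lie within 1.0 kcal/mol; either member's barrier starts from the reactant at its lowest located minimum; the geometries come from B3LYP-D3(BJ)/def2-SVP for both levels.

The tert-butyl member's barrier stands at 19.7 kcal/mol and the 4-methoxyphenyl member's at 23.2 kcal/mol at B3LYP/def2-SVP: the two lie 3.5 kcal/mol apart, and the tert-butyl member has the lower barrier.

At B3LYP-D3(BJ)/def2-SVP, the tert-butyl member has a barrier of 18.0 kcal/mol and the 4-methoxyphenyl member one of 21.9 kcal/mol: the two lie 3.9 kcal/mol apart, and the tert-butyl member has the lower barrier.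

The barriers move by -1.7 kcal/mol for the tert-butyl member and by -1.3 kcal/mol for the 4-methoxyphenyl member between B3LYP/def2-SVP and B3LYP-D3(BJ)/def2-SVP; taken as the 4-methoxyphenyl member's barrier less the tert-butyl member's, the gap is +3.5 kcal/mol at B3LYP/def2-SVP and +3.9 kcal/mol at B3LYP-D3(BJ)/def2-SVP, a move of 0.4 kcal/mol.

Among 136 counted pairs that 109 reactions of the class form, 1.3 kcal/mol is the median size of a barrier's move and 0.6 kcal/mol that of a gap's; eight of ten gaps move by 1.4 kcal/mol or less; where the gap is called at B3LYP/def2-SVP, in 92 pairs, the order holds at B3LYP-D3(BJ)/def2-SVP in 67, turns in none and is too close to call in 25; this pair is among those counted.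

With a further pair of the class in view, the gap at B3LYP/def2-SVP carries over to B3LYP-D3(BJ)/def2-SVP as it is, within 1.4 kcal/mol in eight cases of ten; against a gap's 0.6 kcal/mol, a barrier's own median move is 1.3 kcal/mol: twice as much or more; these numbers are on the change of level alone, not on how true either level is.

Here the gap moves by 0.4 kcal/mol, which is within the allowance of 1.4 kcal/mol; the order of the two holds, with the tert-butyl member the lower at B3LYP/def2-SVP as at B3LYP-D3(BJ)/def2-SVP.

How often such an estimate holds was counted on some computed cases of the class; for further cases it may hold less often.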